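What has to happen in `CC[S@@:4](=O)c1ccoc1.C[C:6](=[O:3])[O:1][OH:2]>>CC[S@@:4](=O)(c1ccoc1)=[O:2].C[C:6]([OH:3])=[O:1]`, and how far does its barrier move between two kinds of calculation?

The bonds to make are S4-O2 and H2-O3; the bonds to break are O2-O1 and O2-H2. As drawn, from left to right, this step is an oxidation of a sulfoxide to a sulfone by a peracid. The barrier is computed for the neutral sulfoxide and the neutral peracid in the gas phase, so it gives no rate, and this step alone does not show how a sulfoxide compares with its sulfide.

In the sulfoxide, S4 carries an ethyl group, one oxygen and a furan ring, which it holds through a ring carbon that is not next to the ring oxygen. In the peracid, C6 carries a methyl group, the doubly bonded O3 and the singly bonded O1. O1 is linked to O2 in the peroxide unit, and O2 stands at the end of the chain with H2 on it. The oxygen that S4 takes up is O2, and the hydrogen on O2 passes to O3 of the same molecule. Within the acid part, O1-C6 rises to a double bond and C6-O3 drops to a single bond. The sulfone has O2 as a new oxygen on S4, and acetic acid has the former H2 on O3.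

On geometries from B3LYP-D3(BJ)/def2-SVP throughout: electronic energies in the gas phase, with barriers from the separated molecules. This step's barrier is 5.7 kcal/mol at B3LYP-D3(BJ)/def2-SVP and 6.6 kcal/mol at B3LYP-D3(BJ)/def2-TZVP: it moves by +0.9 kcal/mol. Eight of ten of the 44 steps of its class computed alike show a move between +0.3 kcal/mol and +1.9 kcal/mol, with a median of +1.0 kcal/mol: this step lies inside that span. For a next step computed alike expect the barrier at B3LYP-D3(BJ)/def2-TZVP within 0.9 kcal/mol of its barrier at B3LYP-D3(BJ)/def2-SVP plus the class's median: it held in eight of ten or more of these steps. If nothing is added, this step's barrier at B3LYP-D3(BJ)/def2-SVP is 0.9 kcal/mol off the one at B3LYP-D3(BJ)/def2-TZVP; once the median is added the distance is 0.1 kcal/mol (the sum: 6.7 kcal/mol): within the allowance. This step does not belong to the 44 steps counted.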